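In the step `c1cccc(c1[N+](=O)[O-])-c1ccc(/[CH:2]=[CH:8]/C(Nc2ccc(O)c(-c3oc4c(n3)cccc4)c2)=O)o1.[cH:3]1[cH:1]o[cH:9][cH:6]1>>o1c(nc2c1cccc2)-c1c(O)ccc(c1)NC([C@@H:8]1[C@H:9]2[CH:6]=[CH:3][C@@H:1]([C@H:2]1c1ccc(o1)-c1ccccc1[N+](=O)[O-])O2)=O`, which bonds change, what does the transition state look like, and how high does the barrier lie?

On the substrate, C8 and C2 are the two carbons of the alkene. C8 carries the amide carbonyl group, and C2 carries a furan ring that in turn bears a nitrophenyl group. The amide nitrogen is bonded to the carbonyl carbon and bears a hydroxyphenyl ring with a benzoxazolyl group. On the furan, C1 and C9 are the ring carbons bonded to the ring oxygen, each with one hydrogen and no other group, and C3 and C6 lie between them.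

Between the two sides, C2-C1 forms and C8-C9 forms. C8-C2 becomes single, as do C1-C3 and C6-C9, and C3-C6 becomes double. In the product, the ring oxygen bridges C1 and C9. Read left to right, the step is a Diels-Alder reaction. The origin of energies and coordinates is the neural network potential OrbMol v2. The potential approximates ωB97M-V/def2-TZVPD. A small network taught on like steps at the potential's target DFT level corrected geometries and energies alike.

How long are the bonds between the partners at the transition state? The saddle point shows C2-C1 measuring 2.13 Å and C8-C9 at 2.10 Å. For comparison, the optimised product has a C2-C1 separation of 1.56 Å at the end of the path and a C8-C9 distance of 1.56 Å in the path's last minimum.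

For the bonds themselves, the charges and the Wiberg bond orders come from GFN2-xTB. How far have they changed at the transition state? The bonds between the partners appear as C2-C1 with a bond order of 0.35 in the transition state and C8-C9 with a bond order of 0.37. In the substrate, the alkene unit has C8-C2 with a bond order of 1.41. In the furan ring, the calculation finds C1-C3 with a bond order of 1.32, C3-C6 with a bond order of 1.55 and C6-C9 with a bond order of 1.31.

Which partner gives electrons? The furan has given up electron density at the transition state, and the substrate has taken up electron density at the transition state.

The scale is gas-phase electronic energy, from the separate molecules. How high does the barrier lie? The calculation finds a barrier of 17.8 kcal/mol. Where does the step end? The two sides are separated by a reaction energy that comes to -15.3 kcal/mol between the separate, relaxed molecules of both sides. The barrier rests on one starting conformer. A hydrogen bond that is not drawn joins a hydrogen on nitrogen to an oxygen (one bond from C1) at all three points.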